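Bonds to make and break in `O[CH:3]=[O:9].CC(C[CH3:4])NN>>CC(C[CH2:4][CH:3](O)[OH:9])NN`: C3-C4 and O9-H4 form, C4-H4 breaks, and C3-O9 drops to a single bond. A class means here the same pattern of bonds that form, break or change their order, between the same elements; its members are steps of two public data sets, computed anew.

The left side holds two neutral molecules, with no formal charge anywhere. The one with C3 and O9 is formic acid, `[O:9]=[CH:3]O`: C3 is its single carbon, and it bears one hydrogen, a hydroxyl oxygen with no label, and O9 as the carbonyl oxygen. The other is sec-butylhydrazine, `[CH3:4]CC(C)NN`. Its four carbons make one chain: a methyl carbon, the methine carbon that bears the hydrazinyl group, a methylene carbon, then C4 at the end. C4 is a methyl carbon, and H4 is one of its three hydrogens. Its neighbours are those three hydrogens and the methylene carbon, nothing else. The hydrazinyl group stands two bonds away from C4. Its two nitrogens carry no labels, and no bond to either nitrogen changes. The hydroxyl group on C3 also stays as drawn.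

Note for later: this is one step, with two bonds forming and one breaking. H4 leaves carbon C4 and ends on oxygen O9 in the same step, while C4 becomes attached to C3. At the transition state the reacting atoms C3, C4, H4 and O9 form a ring of four atoms. New in the product `CC(C[CH2:4][CH:3](O)[OH:9])NN` are C3-C4 and O9-H4: C3 now bears one hydrogen, two hydroxyl groups and C4, which makes it a geminal diol carbon, and C4 is a methylene carbon with two hydrogens.

Geometries from B3LYP-D3(BJ)/def2-SVP; on them electronic energies in the gas phase, barriers from the separated molecules. Between M06-2X/def2-TZVP and ωB97M-V/def2-TZVP this step's barrier moves by +1.2 kcal/mol: from 73.0 kcal/mol to 74.2 kcal/mol. Its class, 89 steps computed alike, has a median of +0.6 kcal/mol for that change, with eight of ten from -0.9 kcal/mol to +1.2 kcal/mol: this step lies at the upper edge of that span. What to allow for on a next step of this class computed alike: 1.5 kcal/mol around the barrier at M06-2X/def2-TZVP with the class's median added, as in eight of ten or more of these steps. On this step itself 73.0 kcal/mol with the median added gives 73.6 kcal/mol, 0.6 kcal/mol from the 74.2 kcal/mol at ωB97M-V/def2-TZVP: within that allowance; without the median added the miss is 1.2 kcal/mol; this step is itself among the 89 steps counted.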